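As drawn, the diazo compound `CC[C:9](C)=[N+:2]=[N-:1]` carries an ethyl and a methyl group on C9, the carbon that is joined to the chain of N2 and N1. Its partner `[CH2:5]=[CH:6][N+](=O)[O-]` has a nitro group on C6 and a plain methylene end at C5. In the product `CC[C@@:9]1(C)[N:2]=[N:1][CH2:5][C@@H:6]1[N+](=O)[O-]` a ring of five atoms has closed. The new bonds are C9-C6 and N1-C5. The carbon with the two alkyl groups thus ends up next to the carbon that bears the nitro group.

From these structures the forecaster reasoned that the two alkyl groups should make the diazo carbon a good nucleophile. It reasoned likewise that the nitro group should drain the alkene, so that the pairing would be an easy one in principle. The forecaster argued, however, that the diazo carbon would find its better electronic match at the methylene end. It thought that joining a carbon without hydrogens to the nitro-bearing carbon should cost something extra. On the energy of reaction, the forecaster expected a large release, since two pi bonds would be exchanged for two sigma bonds. It assumed that the lost conjugation of the nitro group with the alkene would take a part of that release back.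

A convention is needed at this point: unless something else is named, an energy here is an electronic energy at ωB97M-V/def2-TZVP on geometries from B3LYP-D3(BJ)/def2-SVP in the gas phase, and a barrier is counted from the separated molecules. For the saddle point, whose reacting atoms form a ring of five atoms, the calculation gives a 3.1 kcal/mol barrier in electronic energy above the separated molecules at ωB97M-V/def2-TZVP//B3LYP-D3(BJ)/def2-SVP in the gas phase. The blind forecast of 16.0 kcal/mol for the barrier in electronic energy above the separated molecules at ωB97M-V/def2-TZVP//B3LYP-D3(BJ)/def2-SVP in the gas phase came out 12.9 kcal/mol too high. The product side comes out with a -45.1 kcal/mol reaction energy in electronic energy between the separate, relaxed molecules of the two sides at ωB97M-V/def2-TZVP//B3LYP-D3(BJ)/def2-SVP in the gas phase. On this second quantity, the blind forecast of -38.0 kcal/mol for the reaction energy in electronic energy between the separate, relaxed molecules of the two sides at ωB97M-V/def2-TZVP//B3LYP-D3(BJ)/def2-SVP in the gas phase came out 7.1 kcal/mol too high.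

The same saddle point can be quoted with other numbers once the geometries are kept and the level is exchanged: the barrier in electronic energy above the separated molecules in the gas phase, always with the saddle point and the minima on both sides as optimised at B3LYP-D3(BJ)/def2-SVP, comes to -1.1 kcal/mol at B3LYP-D3(BJ)/def2-SVP, -0.4 kcal/mol at M06-2X/6-31G(d), -2.0 kcal/mol at PBE0-D3(BJ)/def2-SVP, 2.6 kcal/mol at ωB97X-D/6-311+G(d,p) and 3.1 kcal/mol at ωB97M-V/def2-TZVP. Each level can then be referred to that of the geometry. Set against B3LYP-D3(BJ)/def2-SVP, M06-2X/6-31G(d)//B3LYP-D3(BJ)/def2-SVP moves the barrier, counted from the separated molecules, by 0.7 kcal/mol, which counts as about the same, both in electronic energy in the gas phase. Set against B3LYP-D3(BJ)/def2-SVP, PBE0-D3(BJ)/def2-SVP//B3LYP-D3(BJ)/def2-SVP moves the barrier, counted from the separated molecules, by 0.9 kcal/mol, which counts as about the same, both in electronic energy in the gas phase. For the remaining comparison, set against B3LYP-D3(BJ)/def2-SVP, ωB97X-D/6-311+G(d,p)//B3LYP-D3(BJ)/def2-SVP raises the barrier, counted from the separated molecules, by 3.7 kcal/mol, both in electronic energy in the gas phase.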